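On seeing `COC(=O)C[N+:1](=[CH2:5])[O-:9].COC[CH:3]=[CH2:2]>>COC[C@@H:3]1[CH2:5][N:1](CC(=O)OC)[O:9][CH2:2]1` the forecaster thought that the two new bonds need not form to the same extent. As drawn, from left to right, this step is a 1,3-dipolar cycloaddition of a nitrone to an alkene. Partner A is `[CH2:5]=[N+:1]([O-:9])CC(=O)OC`, which bears N1, C5 and O9, and partner B is `[CH2:2]=[CH:3]COC`, which bears C2 and C3.

In partner A the methylene carbon C5 is doubly bonded to N1. N1 carries the positive formal charge, and O9 on N1 carries the negative one. The third substituent on N1 is a methylene group that leads to a methyl ester, which places the ester group one carbon away from N1. In partner B the double bond joins the terminal methylene end C2 to C3, and C3 bears the methoxymethyl group. C5-C3 and O9-C2 are the two bonds that form. C5-N1 drops to a single bond, and C3-C2 drops to a single bond. The ring that closes holds five atoms: N1, O9, C2, C3 and C5. In the product C5 stands between C3 and N1, O9 stands between N1 and C2, and N1 is neutral and keeps the methylene group that leads to the ester.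

The forecaster pictured a cyclic arrangement of six electrons in a single step. The forecaster reasoned that the ester group would withdraw weakly by induction. It reasoned that this group would make C5 somewhat more electrophilic without conjugation to the dipole. With only hydrogens on it, C5 should be open to attack. The methoxymethyl group should act as a weak donor and leave the alkene modestly electron rich. The forecaster expected donation from the alkene into partner A to be the main orbital interaction. That interaction should favour C5-C3 forming somewhat ahead of O9-C2. The forecaster argued that C3 would be the less nucleophilic terminus. It reasoned that this would partly offset the lead of C5-C3. The forecaster concluded that C5-C3 would be slightly shorter than O9-C2. The forecaster argued that the mismatched regiochemistry would shape the height of the barrier above the complex. The forecaster reasoned that a strongly exothermic step with partly formed bonds would have a central transition state.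

The optimised structure of the saddle point has a C5-C3 distance of 2.15 Å at the transition state. The forecast of 2.20 Å for C5-C3 turned out 0.05 Å too long, which counts as a hit. For the carbon-oxygen contact the calculation has an O9-C2 distance of 2.11 Å. The forecast of 2.28 Å for O9-C2 turned out 0.17 Å too long. The closed ring has a C5-C3 distance of 1.55 Å at the product end of the path and an O9-C2 distance of 1.43 Å.

The bond orders are of Wiberg's kind, in the IAO basis and the charges are IAO charges, at B3LYP-D3(BJ)/def2-SVP. The bond order of C5-C3 at the transition state, 0.40, and that of O9-C2, 0.37, are about the same. The bonds already present in the partners stand at a C5-N1 bond order of 1.36 at the transition state, a C3-C2 bond order of 1.51 and an N1-O9 bond order of 1.21. Along the path the bonds change in one stage. How far have the new bonds come at the saddle point? C5-C3 has made 41% of its change in bond order at the transition state, and O9-C2 has made 38% of its change in bond order. The two forming bonds have made 39% of their change in bond order on average. The blind forecast that the transition state would be central does not hold: this is an early transition state.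

The energy of the step comes next. Here the level is ωB97M-V/def2-TZVP//B3LYP-D3(BJ)/def2-SVP in the gas phase, energies are told in electronic energy and a barrier is measured from the complex of the two partners, save where something else is named. The cost of reaching the saddle point divides into the distortion of each partner and the interaction of the two. The electronic distortion energy of partner B at B3LYP-D3(BJ)/def2-SVP in the gas phase, 11.5 kcal/mol, is smaller than that of partner A, 16.2 kcal/mol. First comes a barrier that comes to 13.3 kcal/mol above the complex of the two partners, in electronic energy at B3LYP-D3(BJ)/def2-SVP in the gas phase. The 16.2 kcal/mol of electronic energy to distort partner A, the 11.5 kcal/mol of electronic energy to distort partner B and the electronic interaction energy of -23.8 kcal/mol between them add up to the barrier of 3.9 kcal/mol in electronic energy above the separated molecules at B3LYP-D3(BJ)/def2-SVP in the gas phase. The depth of the complex is no sharp number here: in a double-zeta basis close partners borrow each other's basis functions, and that lowers both the complex and the transition state by a few kcal/mol against the separated molecules. Two continuum media then test the same count. Going from the gas phase to the SMD (solvation model based on density) continuum model of toluene at B3LYP-D3(BJ)/def2-SVP, in electronic energy, raises the barrier, counted from the separated molecules, by 2.6 kcal/mol. Going from the gas phase to the SMD (solvation model based on density) continuum model of acetonitrile at B3LYP-D3(BJ)/def2-SVP, in electronic energy, raises the barrier, counted from the separated molecules, by 4.5 kcal/mol. Over the whole step the calculation has a reaction energy of -29.1 kcal/mol between the minima at the two ends of the path, in electronic energy at ωB97M-V/def2-TZVP//B3LYP-D3(BJ)/def2-SVP in the gas phase. The remaining question is the height of the saddle point above the complex. The last energy is a barrier that comes to 15.8 kcal/mol above the complex of the two partners, in electronic energy at ωB97M-V/def2-TZVP//B3LYP-D3(BJ)/def2-SVP in the gas phase. The blind forecast of 17.0 kcal/mol for the barrier in electronic energy above the complex of the two partners at ωB97M-V/def2-TZVP//B3LYP-D3(BJ)/def2-SVP in the gas phase turned out 1.2 kcal/mol too high, which counts as a hit.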